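The methoxy member: `CO[C:6](C)=[C:8]=O.C1C[CH:2]=[CH:9]1>>CO[C@:6]1(C)[C:8](=O)[C@H:9]2CC[C@@H:2]12`. The methyl member: `C[C:6](C)=[C:8]=O.C1C[CH:2]=[CH:9]1>>C[C:6]1(C)[C:8](=O)[C@H:9]2CC[C@@H:2]12`. The two reactions shown share their class: either one, taken from left to right as drawn, is a [2+2] cycloaddition of a ketene with an alkene to a cyclobutanone.

Both reactions use the same alkene, cyclobutene, and in both the bond changes fall on the same four labelled atoms: C6 and C8 of the ketene, C2 and C9 of the alkene. The left-hand side of each reaction holds two separate molecules, the ketene and cyclobutene. The right-hand side holds one molecule, a cyclobutanone fused to a second four-membered ring along a shared edge. That right-hand side has two bonds that the left-hand side lacks: C6-C2 and C8-C9 form. C6-C8 drops to a single bond, and C9-C2 drops to a single bond. C9-C2 is the shared edge of the product.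

The one group that is changed stands on the ketene. In the methoxy member, C6 carries a methoxy group, bound through its oxygen, beside a methyl group. In the methyl member, a second methyl group takes that place on C6. On the left-hand side, the changed group sits on C6, the ketene end double-bonded to C8. On the right-hand side, it sits on the same atom, now a ring carbon bonded to C2 and C8, directly on an atom whose bonds change.

The four reaction energies are computed at B3LYP-D3(BJ)/def2-SVP for the gas phase; the four numbers rest on the structures optimised at B3LYP-D3(BJ)/def2-SVP, on which the harmonic frequencies are computed at the same level; a difference of 1.0 kcal/mol or less is too close to call; above that, the lower reaction energy is the more negative or less positive one; a reaction energy is, for both members, the difference between the separate, relaxed molecules of the two sides, left-hand side subtracted from right-hand side; in the free energies the temperature is 298.15 K and each molecule is an ideal gas at 1 atm; where two molecules become one, the free motion of two is traded for vibration in one, and the entropy so lost puts the reaction energy in free energy above the electronic one. In electronic energy, -40.1 kcal/mol is computed as the reaction energy of the methoxy member, -33.2 kcal/mol as that of the methyl member: the methoxy member is lower in reaction energy by 6.9 kcal/mol. The reaction energies in free energy are -23.0 kcal/mol (the methoxy member) and -16.9 kcal/mol (the methyl member); the two differ by 6.1 kcal/mol, with the methoxy member the lower. Subtracting the methoxy member's reaction energy from the methyl member's gives the energy of a formal exchange: the methyl member's reaction forwards, the methoxy member's backwards. From electronic energy to free energy, +17.1 kcal/mol is the shift of the methoxy member's reaction energy and +16.3 kcal/mol that of the methyl member's; that takes the difference from +6.9 kcal/mol to +6.1 kcal/mol: a change of 0.8 kcal/mol. From 53 reactions of this class 40 pairs were formed and counted: this change of the kind of energy shifts a reaction energy by 17.0 kcal/mol and the difference within a pair by 0.4 kcal/mol, median sizes; in eight pairs out of ten the difference changes by at most 0.6 kcal/mol; for the 36 pairs that can be ranked in electronic energy, the ranking in free energy is the same in 35, reversed in none and too close to call in 1; this pair is one of the pairs counted for the class. Given a further pair from this class, the difference in free energy can be put equal to the one in electronic energy, a rule that is off by 0.6 kcal/mol or less eight times out of ten; of the 36 ranked pairs the ranking survives in 35; one reaction energy alone shifts by 17.0 kcal/mol in the median, at least double the 0.4 kcal/mol of a difference; agreement between the two settings is counted; the accuracy of the harmonic treatment is a separate matter. This pair: a change of 0.8 kcal/mol in the difference, outside the 0.6 kcal/mol that covers eight pairs in ten; and the methoxy member keeps the lower reaction energy from electronic energy to free energy.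

How often such an estimate holds was counted on some computed cases of the class; for further cases it may hold less often.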